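Start with what the drawing of `[H]/N=[C:1](/[N:9]=[CH2:5])[N:4](N)[CH:7]=C` shows. C1 is the hub: it carries an imine nitrogen with one hydrogen, the nitrogen N9 and the nitrogen N4. N9 is doubly bonded to the methylene carbon C5. N4 bears an amino group and the vinyl group, which is attached through C7. In the product `[H]/N=[C:1](/[N:9]([CH2-:5])[CH:7]=C)[N:4]=[NH2+]` the vinyl group stands on N9. So the bond N4-C7 breaks and the bond C7-N9 forms, and the vinyl carbon C7 passes from one nitrogen on C1 to the other. As drawn, C5-N9 drops to a single bond and C5 is left with a negative formal charge, while the bond from N4 to its amino group rises to a double bond and the former amino nitrogen takes a positive formal charge. The reactant is drawn with no formal charges, the product with two.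

What has to be known before any energy can be quoted? The convention: the level is B3LYP-D3(BJ)/def2-SVP in the gas phase and the energies are given in electronic energy, unless something else is named; a barrier is counted from the minimum at the reactant end of the path.

How high is the saddle point for this vinyl shift, and what does the product with its two formal charges cost? For the climb the calculation finds a barrier of 56.1 kcal/mol in electronic energy above the minimum at the reactant end of the path at B3LYP-D3(BJ)/def2-SVP in the gas phase. Across the whole step it comes to a 25.7 kcal/mol reaction energy in electronic energy between the minima at the two ends of the path at B3LYP-D3(BJ)/def2-SVP in the gas phase.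

What do single points on the same structures give next? They yield a barrier of 56.0 kcal/mol in electronic energy above the minimum at the reactant end of the path at B3LYP/def2-SVP//B3LYP-D3(BJ)/def2-SVP in the gas phase. Set against the geometry's own level, at B3LYP-D3(BJ)/def2-SVP, in electronic energy, the D3(BJ) dispersion term moves the barrier, counted from the minimum at the reactant end of the path, by 0.2 kcal/mol, which counts as about the same. The two end minima are then separated by a 25.7 kcal/mol reaction energy in electronic energy between the minima at the two ends of the path at B3LYP/def2-SVP//B3LYP-D3(BJ)/def2-SVP in the gas phase.

What does the remaining level say of the same structures? Here the single points return a barrier of 58.0 kcal/mol in electronic energy above the minimum at the reactant end of the path at M06-2X/def2-TZVP//B3LYP-D3(BJ)/def2-SVP in the gas phase, and for the step as a whole a 27.9 kcal/mol reaction energy in electronic energy between the minima at the two ends of the path at M06-2X/def2-TZVP//B3LYP-D3(BJ)/def2-SVP in the gas phase. As for the shift, in electronic energy in the gas phase, the change from B3LYP-D3(BJ)/def2-SVP to M06-2X/def2-TZVP//B3LYP-D3(BJ)/def2-SVP raises the barrier, counted from the minimum at the reactant end of the path, by 1.9 kcal/mol.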